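Look at what sits on the reacting carbons of `[H]/N=[C:5]([CH:8]=O)\[CH:2]=[CH:1]/N`. C5 is the imine carbon; it carries the formyl carbon C8 and is bonded to C2. C2 is joined to C1 by the drawn double bond, and C1 carries an amino group. In the product `N=[C:5]=[CH:2][CH:1](N)[CH:8]=O` the formyl group sits on C1, next to the amino group, and C5 is the middle carbon of a cumulated unit between nitrogen and C2.

Set side by side, the two drawings show what has to change. C5-C8 breaks. C8-C1 forms. C5-C2 rises to a double bond, and C2-C1 drops to a single bond. The four reacting atoms C8, C5, C2 and C1 make up a four-membered ring at the transition state, with the formyl carbon held between both ends of the three-carbon unit.

What would one expect from the drawings alone? The forecaster mistakenly reasoned that the amino group should make C1 a nucleophilic carbon, suited to attack the formyl carbon C8, though in an enamine the nucleophilic carbon is the far one, here C2. It reasoned that the imine nitrogen could take up electron density as the old bond to C8 loosens. The forecaster therefore expected both partial bonds to C8 to be stretched, with the new one the shorter of the two and further along. On the barrier, the forecaster argued that this push and pull should help, and it thought that the lost conjugation, the bent framework and the cumulated product would still cost energy.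

Now the geometry of the saddle point. The calculation gives C8-C1 at 2.08 Å and C5-C8 at 2.06 Å at the transition state. For the new bond, the forecast of 2.05 Å for C8-C1 came out 0.03 Å too short, which counts as a hit. For the old bond, the forecast of 2.10 Å for C5-C8 came out 0.04 Å too long, which counts as a hit.

Distances alone do not tell how much bonding is left or made, and for that the bond orders are needed: charges are IAO charges and bond orders are Wiberg bond orders in the IAO basis, at B3LYP-D3(BJ)/def2-SVP on the data set's geometries. The calculation finds a bond order of 0.36 for C8-C1 at the transition state and a bond order of 0.35 for C5-C8. On how far each has come: C8-C1 has made 37% of its change in bond order, and C5-C8 has made 64% of its change in bond order. On which bond is further along: the blind forecast that C8-C1 would be further along than C5-C8 at the transition state does not hold: at the transition state, C5-C8 is further along than C8-C1. The carbon backbone of the ring shows a bond order of 1.24 for C5-C2 at the transition state and a bond order of 1.22 for C2-C1. As to where the saddle point stands between the two sides, on average the two forming and breaking bonds stand at 51% of their change in bond order, and the transition state is central. Is there charge separation between the migrating carbon and the carbon that receives it? The calculation puts C8 with a charge of 0.21 e at the transition state and C1 with a charge of -0.09 e.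

That leaves the energies, and a word on conventions belongs here: the level is B3LYP-D3/TZVP in the gas phase and the energies are given in electronic energy, unless something else is named; a barrier is counted from the reactant as the data set optimised it on its own. The energies are the RGD1 data set's own, at B3LYP-D3/TZVP; the set assigned the saddle point to this reaction with a trained classifier and reports no path followed from it at a DFT level; bond orders and charges are ours, at B3LYP-D3(BJ)/def2-SVP on the data set's geometries.

How high is the climb? The calculation gives a 79.9 kcal/mol barrier in electronic energy at B3LYP-D3/TZVP in the gas phase (above the reactant as the data set optimised it on its own). On this number, the blind forecast of 36.0 kcal/mol for the barrier in electronic energy at B3LYP-D3/TZVP in the gas phase (above the reactant as the data set optimised it on its own) came out 43.9 kcal/mol too low. For the two sides held against each other the calculation gives a reaction energy of 20.5 kcal/mol in electronic energy at B3LYP-D3/TZVP in the gas phase (between the molecules of the two sides, each as the data set optimised it on its own). For the way back the calculation gives a 59.4 kcal/mol reverse barrier in electronic energy at B3LYP-D3/TZVP in the gas phase (above the product as the data set optimised it on its own).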